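`CN1[CH2:9][C:1](Oc2ccccc2)=[C:7](C)[CH2:5]1>>Cn1[cH:9][c:1](Oc2ccccc2)[c:7](C)[cH:5]1.[H][H]`

`CC(C)[C:1]1=[C:7](C)[CH2:5]N(C)[CH2:9]1>>CC(C)[c:1]1[c:7](C)[cH:5]n(C)[cH:9]1.[H][H]`

The two reactions drawn here belong to one class: read from left to right, each is a loss of dihydrogen from a five-membered ring (a 1,4-elimination across the ring).

Both the phenoxy member and the isopropyl member start from the same ring: five-membered, built from four carbons and one nitrogen, with a methyl group on that nitrogen. C9 and C5 are the two methylene carbons beside the nitrogen, each bearing two hydrogens. C1 and C7 are joined by the ring double bond, and C7 carries a methyl group. In each reaction H9-C9 breaks, C5-H5 breaks and H9-H5 forms, which takes one hydrogen from each methylene carbon. In the ring, C9-C1 rises to a double bond, C7-C5 rises to a double bond and C1-C7 drops to a single bond. The one group that is changed stands on C1: a phenoxy group, joined through its oxygen, in the phenoxy member, and an isopropyl group, joined through its methine carbon, in the isopropyl member. C1 holds no bond to hydrogen and none of the bonds drawn as forming or breaking; it is next to C9, which bears H9, and two ring bonds from C5, which bears H5. The products of each reaction are dihydrogen and a pyrrole that keeps the methyl group on nitrogen, the methyl group on C7 and the changed group on C1.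

The two barriers have the same kind of zero: the reactant at its lowest located minimum; no structure is optimised anew in the solvent model: the geometries are the gas-phase ones; at 1.0 kcal/mol or less a gap counts as too close to call; the barriers are given in electronic energy, all of them at B3LYP-D3(BJ)/def2-SVP.

In the gas phase one finds a barrier of 47.6 kcal/mol for the phenoxy member and of 46.3 kcal/mol for the isopropyl member, a gap of 1.3 kcal/mol with the isopropyl member as the lower.

The barriers in a conductor-like polarizable continuum model of toluene are 47.0 kcal/mol for the phenoxy member and 45.7 kcal/mol for the isopropyl member: the isopropyl member has the lower barrier, by 1.3 kcal/mol.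

With the change of medium the phenoxy member's barrier moves by -0.6 kcal/mol and the isopropyl member's by -0.6 kcal/mol: taken as the isopropyl member's barrier less the phenoxy member's, the gap is -1.3 kcal/mol before the change and after, the same to the tenth.

With 213 pairs of 178 reactions of this class counted, the median size of a barrier's move is 0.4 kcal/mol, that of a gap's move 0.1 kcal/mol; 0.1 kcal/mol or less is the move of eight gaps in ten; where the gap is called in the gas phase, in 60 pairs, the order holds in the conductor-like model of toluene in 53, turns in none and is too close to call in 7; the count takes in this pair too.

Where a further pair of the class comes in, carry the gap over from the gas phase to the conductor-like model of toluene unchanged and allow 0.1 kcal/mol, which covers eight cases of ten; a barrier by itself moves by 0.4 kcal/mol in the median, at least twice as far as a gap (0.1 kcal/mol); none of these numbers says how accurate the continuum model is.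

For this pair the gap's move is 0.0 kcal/mol: within the 0.1 kcal/mol that covers eight cases of ten; the order of the two holds, with the isopropyl member the lower in the gas phase as in the conductor-like model of toluene.

How often such an estimate holds was counted on some computed cases of the class; for further cases it may hold less often.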